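We have the step on the board: `COC(=O)[C:6]1=[C:9](c2cccc(Cl)c2)[CH2:3][N:7]=[N:8][CH2:1]1>>COC(=O)[C:6]([C:9](c1cccc(Cl)c1)=[CH2:3])=[CH2:1].[N:7]#[N:8]`. C6 carries the ester group and C9 carries the chlorophenyl ring, and these two carbons share the ring's double bond. Next to them sit the methylene carbons, C1 on C6 and C3 on C9. Each methylene holds one nitrogen of the pair, N8 on C1 and N7 on C3.

The step drawn here, read from left to right, is a retro-Diels-Alder loss of dinitrogen from a 3,6-dihydropyridazine to a diene. C3-N7 and C1-N8 break, C3-C9 and C6-C1 rise to double bonds, and C9-C6 drops to a single bond, which leaves N7 and N8 to go off as dinitrogen.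

How high should the climb be, and how far down should it end? The forecaster reasoned that turning a nitrogen-nitrogen double bond into a triple bond would carry the energetics. It reasoned that two new carbon-carbon pi bonds should outweigh the two carbon-nitrogen single bonds lost. The forecaster concluded that the reaction should be strongly downhill. The forecaster pictured both carbon-nitrogen bonds stretching in concert. The forecaster expected the two substituents to ease the climb slightly, since the emerging diene would gain from them.

Now we turn to the calculation. What follows is electronic energy at ωB97M-V/def2-TZVP on geometries from B3LYP-D3(BJ)/def2-SVP in the gas phase wherever nothing else is named, with each barrier counted from the reactant at its lowest located minimum. The climb to the saddle point comes out as a barrier in electronic energy above the reactant at its lowest located minimum at ωB97M-V/def2-TZVP//B3LYP-D3(BJ)/def2-SVP in the gas phase that comes to 12.9 kcal/mol. The blind forecast of 28.0 kcal/mol for the barrier in electronic energy above the reactant at its lowest located minimum at ωB97M-V/def2-TZVP//B3LYP-D3(BJ)/def2-SVP in the gas phase was 15.1 kcal/mol too high.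

From that bare number we walk through the other kinds of energy. With zero-point energy included, we write down a barrier in electronic energy with zero-point energy above the reactant at its lowest located minimum at ωB97M-V/def2-TZVP//B3LYP-D3(BJ)/def2-SVP in the gas phase that comes to 11.0 kcal/mol. For enthalpy we have a barrier in enthalpy above the reactant at its lowest located minimum at ωB97M-V/def2-TZVP//B3LYP-D3(BJ)/def2-SVP in the gas phase that comes to 11.2 kcal/mol. Free energy brings a barrier in free energy (harmonic, 1 atm) above the reactant at its lowest located minimum at ωB97M-V/def2-TZVP//B3LYP-D3(BJ)/def2-SVP in the gas phase that comes to 11.3 kcal/mol.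

The treatment of low modes after Grimme gives each vibration an entropy between that of a harmonic oscillator and that of a free rotor, the softer vibrations sitting closer to the rotor, while zero-point energy and enthalpy stay harmonic. With that treatment we note a barrier in free energy (low modes after Grimme, 1 atm) above the reactant at its lowest located minimum at ωB97M-V/def2-TZVP//B3LYP-D3(BJ)/def2-SVP in the gas phase that comes to 11.0 kcal/mol. Changing the standard state, we reach a barrier in free energy (harmonic, 1 M) above the reactant at its lowest located minimum at ωB97M-V/def2-TZVP//B3LYP-D3(BJ)/def2-SVP in the gas phase that comes to 11.3 kcal/mol.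

Next we keep the geometries and change the method. The barrier in electronic energy above the reactant at its lowest located minimum in the gas phase, always with the saddle point and the minima on both sides as optimised at B3LYP-D3(BJ)/def2-SVP, comes to 10.4 kcal/mol at B3LYP-D3(BJ)/def2-SVP, 8.2 kcal/mol at B3LYP-D3(BJ)/def2-TZVP, 12.8 kcal/mol at M06-2X/6-31G(d), 11.8 kcal/mol at M06-2X/def2-TZVP and 12.9 kcal/mol at ωB97M-V/def2-TZVP.

Continuum solvent models come last on our board. Here, going from the gas phase to the SMD (solvation model based on density) continuum model of acetonitrile at B3LYP-D3(BJ)/def2-SVP, in electronic energy, raises the barrier, counted from the reactant at its lowest located minimum, by 2.4 kcal/mol. Then, going from the gas phase to the SMD (solvation model based on density) continuum model of toluene at B3LYP-D3(BJ)/def2-SVP, in electronic energy, raises the barrier, counted from the reactant at its lowest located minimum, by 1.4 kcal/mol.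

Where does the step lead? The path closes with a reaction energy of -37.6 kcal/mol in electronic energy between the minima at the two ends of the path at ωB97M-V/def2-TZVP//B3LYP-D3(BJ)/def2-SVP in the gas phase. We then note a reaction energy of -35.6 kcal/mol in electronic energy between the separate, relaxed molecules of the two sides at ωB97M-V/def2-TZVP//B3LYP-D3(BJ)/def2-SVP in the gas phase. The blind forecast of -42.0 kcal/mol for the reaction energy in electronic energy between the separate, relaxed molecules of the two sides at ωB97M-V/def2-TZVP//B3LYP-D3(BJ)/def2-SVP in the gas phase was 6.4 kcal/mol too low.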